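In `C/[C:7]([C:2](N)=[O:5])=[C:3](/C)N>>C[C:7]1=[C:2](N)[O:5][C:3]1(C)N`, what has to happen at C3-O5, C7-C3, C2-C7 and C2-O5, and what margin does the barrier of this step give for a further step of its class? In this step, as in every member of its class, a carbon-oxygen bond forms, a carbon-carbon single bond becomes a double bond, a carbon-carbon double bond becomes a single bond and a carbon-oxygen double bond becomes a single bond; the members are steps that start from one molecule, all from a public data set and recomputed here. In the steps of one class the same bonds change and the same ones share an atom; the members have at most 8 non-hydrogen atoms. C3-O5 is the one bond to be made, and C7-C3, C2-C7 and C2-O5 change their order. The reactant is an open-chain primary amide with a carbon-carbon double bond between C7 and C3. C2 is the amide carbon: it bears an amino group, the doubly bonded O5, and C7. C7 bears a methyl group beside C2 and C3. C3 bears a methyl group and a second amino group. C3-O5 joins the two ends of the chain O5, C2, C7, C3. At the saddle point the reacting atoms form a ring of four atoms. C7-C3 drops to a single bond, C2-C7 rises to a double bond, and C2-O5 drops to a single bond. The new ring in the product holds one oxygen and three carbons, and C3 now bears O5 beside its methyl and amino groups, while the amino group on C2 stands on a ring double bond. The two barriers told here count from the minimum at the reactant end of the path; in this class one molecule passes through the saddle point; all at B3LYP-D3(BJ)/def2-SVP in the gas phase, the geometries and harmonic frequencies too. Vibrations keep half a quantum each even at absolute zero: the zero-point energy; its change on the way to the saddle point goes into the barrier. With zero-point energy the barrier of this step reads 39.9 kcal/mol, in electronic energy 40.7 kcal/mol: they differ by the correction, -0.8 kcal/mol. -0.9 kcal/mol is the median correction over 108 of the class's steps, and -1.6 kcal/mol to -0.3 kcal/mol holds four in five of them; the step told here lies inside that range. With 0.9 kcal/mol taken off, the electronic barrier met the barrier with zero-point energy within 0.7 kcal/mol in at least four of five counted steps; the same serves for a further step of the class. The rule's answer for this step is 39.8 kcal/mol, the calculated barrier 39.9 kcal/mol; they part by 0.1 kcal/mol: inside the margin.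

How often such an estimate holds was counted on some computed cases of the class; for further cases it may hold less often.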